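`Cl[C:6]#[N+:9][O-:1].COC(=O)C1=CC(=O)[CH:8]=[CH:2]C1=O`

Chlorine stands on C6, and a ring carbonyl stands next to each of C8 and C2, in the reaction as drawn: `Cl[C:6]#[N+:9][O-:1].COC(=O)C1=CC(=O)[CH:8]=[CH:2]C1=O>>COC(=O)C1=CC(=O)[C@H:8]2[C:6](Cl)=[N:9][O:1][C@H:2]2C1=O`. The step drawn here, read from left to right, is a 1,3-dipolar cycloaddition of a nitrile oxide to an alkene. The nitrile oxide, `[O-:1][N+:9]#[C:6]Cl`, is a chain of three atoms, C6, N9 and O1, with chlorine as its one substituent. It has a triple bond C6-N9, a formal plus charge on N9 and a formal minus charge on O1. The alkene partner, `COC(=O)C1=CC(=O)[CH:8]=[CH:2]C1=O`, is a quinone: a six-membered ring with two ring carbonyls, separated on each side by two ring carbons. The ring has two carbon-carbon double bonds. C8 and C2 make up one of them, and each bears one hydrogen and nothing else beyond the ring. The other double bond carries the methyl ester group on one of its carbons and a hydrogen on the other. Going round the ring, the carbonyl next to C2 is joined to the carbon with the ester, and the carbonyl next to C8 to the carbon with the hydrogen. Two bonds form: C6-C8 and O1-C2. C8-C2 drops to a single bond, and C6-N9 is a double bond in the product. The new ring in the product runs C8, C6, N9, O1, C2 and shares C8-C2 with the six-membered ring. C6 keeps its chlorine, C8 and C2 each keep their hydrogen, and the formal charges are gone. The methyl ester group, both ring carbonyls and the second ring double bond stand in the product as they stand in the quinone. Barriers from the complex of the two partners, in electronic energy, in the gas phase, on geometries optimised at B3LYP-D3(BJ)/def2-SVP. The two molecules first bind to a complex that lies 1.2 kcal/mol below them at B3LYP/def2-SVP; from the separated molecules the saddle point stands at 8.7 kcal/mol: the barriers here count from the complex, where the climb starts. Keep basis-set superposition in mind: with a double-zeta basis, partners that sit close use each other's basis functions, so the complex and the saddle point both come out a few kcal/mol too low relative to the separated molecules. -1.1 kcal/mol: by so much this step's barrier moves from B3LYP/def2-SVP, 9.9 kcal/mol, to B3LYP-D3(BJ)/def2-SVP, 8.8 kcal/mol. Eight of ten of the 1,474 steps of its class computed alike show a move between -3.4 kcal/mol and -1.2 kcal/mol, with a median of -2.3 kcal/mol: this step lies over the upper end of that span. In eight of ten or more of these steps the class's median, added to the barrier at B3LYP/def2-SVP, gave the barrier at B3LYP-D3(BJ)/def2-SVP to within 1.1 kcal/mol: on a next step of the class computed alike allow for that much. For this step the sum did not come within the allowance: 7.6 kcal/mol, 1.2 kcal/mol from its barrier at B3LYP-D3(BJ)/def2-SVP; without the median added the miss is 1.1 kcal/mol; this step is one of the 1,474 steps counted.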